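How far along its path does the saddle point of this step lie, and where does that put it among the steps of its class?

Let us begin at the reactant end of the path, before any bond has started to change, and set the whole reaction down as drawn: `C[O:1][C:9][CH2:6]C(F)(F)F>>C[O:1]/[CH:9]=[CH:6]\C(F)(F)F`.

As drawn, from left to right, this step is a 1,2-shift of hydrogen in a singlet carbene.

Take the reactant, `C[O:1][C:9][CH2:6]C(F)(F)F`, atom by atom. C9 is the carbene carbon. As drawn it holds two bonds, one to O1 and one to C6, and it bears no hydrogen. O1 belongs to a methoxy group, which puts an oxygen directly on the carbene carbon, with a methyl group on the other side of that oxygen. C6 is the neighbouring carbon. It holds four bonds: to C9, to H6, to a second hydrogen, and to the carbon of a trifluoromethyl group. That group has three fluorine atoms on its own carbon, and it stands next to the carbene carbon, on the atom that gives up the hydrogen. The methoxy group stands on the atom that receives it.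

Now read across to the product, `C[O:1]/[CH:9]=[CH:6]\C(F)(F)F`. H6 has moved from C6 to C9, its neighbour. The H6-C9 bond forms and the H6-C6 bond breaks. C6-C9 rises to a double bond. Count the hydrogens on the two reacting carbons: C6 holds two in the reactant and one in the product, while C9 holds none in the reactant and one in the product. C9 now has three partners, namely O1, the former H6 and C6. C6 also has three: C9, its remaining hydrogen and the trifluoromethyl group. The methoxy group stays on C9 and the trifluoromethyl group stays on C6, so each end of the new double bond carries one of the two groups. No second molecule takes part, and the atoms are the same on both sides of the arrow.

Counted from the minimum at the reactant end of the path, the energies are electronic, at B3LYP-D3(BJ)/def2-SVP in the gas phase; how far a bond has come is measured by the share made of its change in Wiberg bond order from end to end of the path.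

23.1 kcal/mol is the barrier, -52.5 kcal/mol the reaction energy.

The saddle point in numbers: H6-C9 1.34 Å (bond order 0.42) and H6-C6 1.32 Å (bond order 0.47).

There the two forming and breaking bonds have come 46% of their way on the mean; in its class, 74 steps computed alike, the median is 48% and eight of ten lie between 38% and 52%: this step lies inside that span.

Up to a reaction energy of -53.6 kcal/mol, their median, these steps make up the more downhill half, with saddle points at a median of 44%; the other half at 51%: in this class the bonds have come less far at the saddle points of the more downhill steps; this step is of the less downhill half.

Three classes computed alike, in the order of their median reaction energies, each with that median and with the median of how far the bonds have come at its saddle points: this step's class, 74 steps: -53.6 kcal/mol, 48%; a Wolff rearrangement, 96 steps: -23.2 kcal/mol, 40%; a Cope rearrangement, 509 steps: -2.0 kcal/mol, 49%.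

On a next step of this step's class allow for 10 points to either side of the class's median: eight of ten or more of its steps lie within that; less far the more downhill that next step is. At the more reliable ωB97M-V/def2-TZVP the median reaction energy for the Wolff rearrangement would be about -33 kcal/mol in place of -23.2 kcal/mol.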